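Let us look at `O=[C:5]1[CH2:7][CH2:9][C@@H:3]1c1ncco1` as drawn. It is a four-membered ring with a carbonyl group at C5. C3, right next to that carbonyl carbon, carries one hydrogen and a five-membered ring holding one nitrogen and one oxygen. C7 and C9 are the two methylene carbons that complete the four-membered ring. On the other side of the arrow we draw `O=[C:5]=[CH:3]c1ncco1` and `[CH2:7]=[CH2:9]`. C3-C9 breaks and C7-C5 breaks. C3-C5 rises to a double bond, and C9-C7 rises to a double bond.

As drawn, from left to right, this step is a [2+2] cycloreversion of a cyclobutanone to a ketene and an alkene.

We have one set of structures to work with: the saddle point and the minima on both sides were optimised at B3LYP-D3(BJ)/def2-SVP in the gas phase, and every other level here is a single point on those geometries. How high is the barrier at each level? What reaction energy does each level give? And how far does each barrier stand from the one at the level of the geometry?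

Barriers are counted from the reactant at its lowest located minimum; unless something else is named they are given in electronic energy, in the gas phase, at B3LYP-D3(BJ)/def2-SVP.

We start the board with the level that located the structures, where the calculation arrives at a barrier in electronic energy above the reactant at its lowest located minimum at B3LYP-D3(BJ)/def2-SVP in the gas phase that comes to 44.9 kcal/mol. Beside it we write a barrier in electronic energy above the reactant at its lowest located minimum at PBE0-D3(BJ)/def2-SVP//B3LYP-D3(BJ)/def2-SVP in the gas phase that comes to 50.6 kcal/mol. The next line carries a barrier in electronic energy above the reactant at its lowest located minimum at PBE0-D3(BJ)/def2-TZVP//B3LYP-D3(BJ)/def2-SVP in the gas phase that comes to 47.9 kcal/mol. Then we add a barrier in electronic energy above the reactant at its lowest located minimum at ωB97X-D/def2-TZVP//B3LYP-D3(BJ)/def2-SVP in the gas phase that comes to 52.7 kcal/mol. The final line of this column holds a barrier in electronic energy above the reactant at its lowest located minimum at M06-2X/6-31G(d)//B3LYP-D3(BJ)/def2-SVP in the gas phase that comes to 52.8 kcal/mol.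

Now the other end of the step: what separates the cyclobutanone from the ketene and the alkene? We open this column with a reaction energy of 27.4 kcal/mol in electronic energy between the separate, relaxed molecules of the two sides at B3LYP-D3(BJ)/def2-SVP in the gas phase. Under it goes a reaction energy of 36.4 kcal/mol in electronic energy between the separate, relaxed molecules of the two sides at PBE0-D3(BJ)/def2-SVP//B3LYP-D3(BJ)/def2-SVP in the gas phase. The next entry is a reaction energy of 31.3 kcal/mol in electronic energy between the separate, relaxed molecules of the two sides at PBE0-D3(BJ)/def2-TZVP//B3LYP-D3(BJ)/def2-SVP in the gas phase. After that we note a reaction energy of 28.2 kcal/mol in electronic energy between the separate, relaxed molecules of the two sides at ωB97X-D/def2-TZVP//B3LYP-D3(BJ)/def2-SVP in the gas phase. The column closes with a reaction energy of 32.3 kcal/mol in electronic energy between the separate, relaxed molecules of the two sides at M06-2X/6-31G(d)//B3LYP-D3(BJ)/def2-SVP in the gas phase.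

Back to the barriers, then: how far does each one stand from the number we began with? We go down the board in the same order. Set against B3LYP-D3(BJ)/def2-SVP, PBE0-D3(BJ)/def2-SVP//B3LYP-D3(BJ)/def2-SVP raises the barrier, counted from the reactant at its lowest located minimum, by 5.7 kcal/mol, both in electronic energy in the gas phase. On the next line, set against B3LYP-D3(BJ)/def2-SVP, PBE0-D3(BJ)/def2-TZVP//B3LYP-D3(BJ)/def2-SVP raises the barrier, counted from the reactant at its lowest located minimum, by 2.9 kcal/mol, both in electronic energy in the gas phase. One line down, set against B3LYP-D3(BJ)/def2-SVP, ωB97X-D/def2-TZVP//B3LYP-D3(BJ)/def2-SVP raises the barrier, counted from the reactant at its lowest located minimum, by 7.8 kcal/mol, both in electronic energy in the gas phase. And on the final line, set against B3LYP-D3(BJ)/def2-SVP, M06-2X/6-31G(d)//B3LYP-D3(BJ)/def2-SVP raises the barrier, counted from the reactant at its lowest located minimum, by 7.9 kcal/mol, both in electronic energy in the gas phase.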